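The reaction as drawn is `FC(F)(F)[C:8]#[N+:3][S-:7].C[C:6](c1c(F)c(F)c(F)c(F)c1F)=[O:2]>>C[C@@:6]1(c2c(F)c(F)c(F)c(F)c2F)[S:7][N:3]=[C:8](C(F)(F)F)[O:2]1`. C8 bears a trifluoromethyl group and is triply bonded to N3, which carries a formal positive charge. N3 in turn bears S7, which carries a formal negative charge. C6 bears a methyl group and a pentafluorophenyl ring and is doubly bonded to O2. Partner A is `FC(F)(F)[C:8]#[N+:3][S-:7]`, which bears N3, S7 and C8, and partner B is `C[C:6](=[O:2])c1c(F)c(F)c(F)c(F)c1F`, which bears O2 and C6. As drawn, from left to right, this step is a 1,3-dipolar cycloaddition of a nitrile sulfide to a carbonyl group.

Two bonds form, C8-O2 and S7-C6. C8-N3 drops to a double bond, and O2-C6 drops to a single bond. The product holds a five-membered ring. Several questions are open at this point. Does an intermediate stand between the two bond formations, or does one stretch of path carry the whole change? How far has each new bond come at the transition state? Which partner gives electrons to the other? What does it cost to bend each partner into shape, and how high is the barrier?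

On the first question, the path has a single stage. The saddle point shows lengths of 1.87 Å for C8-O2 and 2.80 Å for S7-C6 at the transition state. The ring of the product has a C8-O2 distance of 1.35 Å at the product end of the path and an S7-C6 distance of 1.91 Å. Lengths alone give no measure of bonding, and the next measure needs a definition: bond orders are Wiberg bond orders in the IAO basis and charges are IAO charges, at B3LYP-D3(BJ)/def2-SVP. In those terms, the bond order of C8-O2 at the transition state, 0.35, is larger than that of S7-C6, 0.26. The two bonds that lose order appear as C8-N3 with a bond order of 2.19 at the transition state and O2-C6 with a bond order of 1.51. Set on the scale from reactants to product, on average the two forming bonds stand at 30% of their change in bond order, and this is an early transition state.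

Now the flow of electrons between the molecules. At the saddle point, partner A has given up 0.04 e of charge at the transition state, and partner B has taken up 0.04 e of charge at the transition state. The frontier orbitals speak to the same question: the gap from the HOMO of partner A to the LUMO of partner B at B3LYP-D3(BJ)/def2-SVP, 4.7 eV, is smaller than the gap from the HOMO of partner B to the LUMO of partner A at B3LYP-D3(BJ)/def2-SVP, 5.8 eV. Within partner A, the carbon atom of the triple bond carries 0.06 e on C8 at the reactant end of the path and 0.17 e on C8 at the transition state.

The cost of bending each partner is the next matter, and with it energies enter the account: here the level is ωB97M-V/def2-TZVP//B3LYP-D3(BJ)/def2-SVP in the gas phase, energies are told in electronic energy and a barrier is measured from the separated molecules, save where something else is named. For the two partners, the electronic distortion energy of partner A at B3LYP-D3(BJ)/def2-SVP in the gas phase, 16.6 kcal/mol, is larger than that of partner B, 4.9 kcal/mol. Once bent, they meet with an electronic interaction energy of -20.4 kcal/mol between the two distorted partners at the transition state at B3LYP-D3(BJ)/def2-SVP in the gas phase. For the height of the step, the calculation arrives at a barrier that comes to 4.9 kcal/mol above the separated molecules, in electronic energy at ωB97M-V/def2-TZVP//B3LYP-D3(BJ)/def2-SVP in the gas phase. The step ends at a reaction energy of -43.9 kcal/mol between the separate, relaxed molecules of the two sides, in electronic energy at ωB97M-V/def2-TZVP//B3LYP-D3(BJ)/def2-SVP in the gas phase.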